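The reactant `[H]/N=[C:2](\C)[N:3](C)[N:5](C)[NH2:9]` is a chain of three nitrogen atoms with an amidine carbon at one end. C2 carries an imino nitrogen, a methyl group and N3. N3 bears a methyl group of its own and is bonded to N5, which also bears a methyl group and is bonded in turn to the terminal amino nitrogen N9. With labels, the step is `[H]/N=[C:2](\C)[N:3](C)[N:5](C)[NH2:9]>>C/[N:3]=[N:5]/C.[H]/N=[C:2](\C)[NH2:9]`. The products are `C/[N:3]=[N:5]/C` and `[H]/N=[C:2](\C)[NH2:9]`. Reading the two sides against each other gives the bonds that change. C2-N9 forms. N3-C2 breaks, and N5-N9 breaks. N3-N5 rises to a double bond. The four reacting atoms C2, N3, N5 and N9 make up a ring of four atoms at the transition state.

From the structures alone, a forecaster expected the amino nitrogen to act as the nucleophile toward the amidine carbon. The forecaster reasoned that the imino group makes this carbon electrophilic, so the new bond should develop ahead of the release of the carbon by the chain nitrogen. It reasoned that the two cleavages would set in only once that contact had grown. The forecaster concluded that the path would therefore pass through two recognisable stages. The forecaster thought that the weak nitrogen-nitrogen single bonds and the double bond of the product should keep the saddle point from lying near the product end, and it expected a position about midway. The forecaster argued that the four-membered arrangement and the need to make a bond before the others break would cost energy, and its guessed barrier followed from that.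

Two conventions come in front of the numbers. For the energies, the level is B3LYP-D3(BJ)/def2-SVP in the gas phase and the energies are given in electronic energy, unless something else is named; a barrier is counted from the minimum at the reactant end of the path. For the bonds, the bond orders are of Wiberg's kind, in the IAO basis.

The path is followed from the reactant end, and what to look at is the distance between the amino nitrogen and the amidine carbon beside the two bonds of the chain that must go. In the calculation, 24% into the stretch of the path in which the bonds change, the electronic energy at B3LYP-D3(BJ)/def2-SVP in the gas phase stands at 48.3 kcal/mol above the minimum at the reactant end of the path; C2-N9 is 1.91 Å long (bond order 0.28), N3-C2 is 1.59 Å long (0.87), N5-N9 is 1.43 Å long (1.00).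

Where along this stretch does the top of the profile come? The computed path answers that the transition state lies at 66% of the stretch of the path in which the bonds change. Regarding this position, the blind forecast that the transition state would be central holds: judged by how far the bond changes have come, the transition state is central. The height of the saddle point is a barrier in electronic energy above the minimum at the reactant end of the path at B3LYP-D3(BJ)/def2-SVP in the gas phase that comes to 68.7 kcal/mol. A second level on the same geometries yields a barrier in electronic energy above the minimum at the reactant end of the path at ωB97M-V/def2-TZVP//B3LYP-D3(BJ)/def2-SVP in the gas phase that comes to 67.9 kcal/mol. On the height, the blind forecast of 33.0 kcal/mol for the barrier in electronic energy above the minimum at the reactant end of the path at B3LYP-D3(BJ)/def2-SVP in the gas phase lies 35.7 kcal/mol under the calculated value.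

Do the bonds change one after the other? For the new bond and the nitrogen-nitrogen cleavage, along the path N5-N9 lags behind C2-N9. For the two cleavages, along the path N3-C2 changes before N5-N9. As to the remaining pair, the blind forecast that C2-N9 would change before N3-C2 along the path stays open: the calculation does not settle it. The forecast that the path would run in two stages does not hold: the path has a single stage.

What remains to inspect is the product end of the stretch, where the two fragments are to be looked for in the same three bonds. There, 100% into the stretch of the path in which the bonds change, the electronic energy at B3LYP-D3(BJ)/def2-SVP in the gas phase stands at 23.3 kcal/mol above the minimum at the reactant end of the path; C2-N9 is 1.40 Å long (bond order 1.10), N3-C2 is 2.43 Å long (0.02), N5-N9 is 2.12 Å long (0.10).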